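Student: In `C[CH2:1][n:10]1[cH:9][n:4][cH:8][cH:3]1>>C[CH-:1][N+:10]1=[CH:3][CH:8]=[N:4][CH2:9]1`, what does the saddle point look like when H1 goes from C1 to C9, and how high does it sit?

Tutor: Let me begin with what a forecaster thought who saw only the two drawings, and bring in the calculation afterwards. The reactant is `C[CH2:1][n:10]1[cH:3][cH:8][n:4][cH:9]1` and the product is `C[CH-:1][N+:10]1=[CH:3][CH:8]=[N:4][CH2:9]1`. The drawings show this much to anyone: C1-H1 breaks, C9-H1 forms, and the atoms C1, N10, C9 and H1 make up a ring of four atoms at the saddle point. C1 is drawn with a negative formal charge in the product and N10 with a positive one. C9 carries two hydrogens there.

The forecaster thought at once that this should be a very costly change. It reasoned that the five-membered ring would give up its cyclic delocalisation when C9 becomes a saturated carbon. It mistook C1 for a plain alkyl carbon, though in the product C1 is the end of a conjugated azomethine ylide, and it reasoned further that a carbanion there would be expensive with no solvent around to steady the separated charges. The forecaster judged that the methyl group on C1 would help and hurt in about equal measure. It thought, mistakenly, that N4 could share some of the positive charge of N10 and that this would be the only real relief for the product; in fact it is the negative charge of C1 that spreads onto C3 and N4 by conjugation. The forecaster pictured the hydrogen bridging two carbons that are not bonded to each other, and it expected poor orbital overlap in so tight and bent an arrangement. The forecaster concluded that the barrier should be very high. It also expected a saddle point close in look to the ylide. The forecaster expected C1-H1 to be considerably stretched there, and it expected C9-H1 to be close to made yet still beyond a normal carbon-hydrogen distance.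

Now the calculation, geometry before energy. The two bonds to H1 have their ordinary values on either side of the step: the calculation gives C1-H1 measuring 1.09 Å in the reactant as the data set optimised it, and C9-H1 measuring 1.09 Å in the product as the data set optimised it. At the four-membered arrangement it gives C9-H1 at 1.33 Å and C1-H1 at 1.66 Å at the transition state.

Lengths alone do not tell you how much of each bond is left, and for that we turn to bond orders. A word on terms: by bond order is meant the Wiberg bond order in the IAO basis, by charge the IAO charge, at B3LYP-D3(BJ)/def2-SVP on the data set's geometries. The calculation gives a bond order of 0.55 for C9-H1 at the transition state and a bond order of 0.36 for C1-H1. On how far each has come: C9-H1 stands at 59% of its change in bond order, and C1-H1 stands at 63% of its change in bond order. On the two side by side: at the transition state, C1-H1 and C9-H1 are about equally far along. The calculation also gives a synchronicity of 0.97 at the transition state. The ring bonds around N10 are part of the same picture, with a bond order of 1.14 for C1-N10 at the transition state and a bond order of 1.05 for N10-C9. As for the carbon that is drawn as a carbanion in the product, the calculation gives a charge of -0.13 e on C1 in the reactant as the data set optimised it and a charge of -0.21 e on C1 at the transition state.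

That brings us to your second question, the height. On the convention for what comes next: barriers are counted from the reactant as the data set optimised it; unless something else is named they are given in electronic energy, in the gas phase, at ωB97X-D3/def2-TZVP. The energies at ωB97X-D3/def2-TZVP are those of the data set of Grambow, Pattanaik and Green; the set checked that the motion of the imaginary mode fits the bonds that change and reports no path followed down from the saddle point; bond orders, charges and any energy named at B3LYP-D3(BJ)/def2-SVP are ours, on the data set's geometries. The calculation gives a barrier of 102.5 kcal/mol in electronic energy at ωB97X-D3/def2-TZVP in the gas phase (above the reactant as the data set optimised it). For the two sides of the step it gives a reaction energy of 44.3 kcal/mol in electronic energy at ωB97X-D3/def2-TZVP in the gas phase (between the two sides as the data set optimised them). For the way back it gives a reverse barrier of 58.2 kcal/mol in electronic energy at ωB97X-D3/def2-TZVP in the gas phase (above the product as the data set optimised it).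

With both halves in front of us we can go through the guesses one at a time. On the height: the blind forecast of 78.0 kcal/mol for the barrier in electronic energy at ωB97X-D3/def2-TZVP in the gas phase (above the reactant as the data set optimised it) came out 24.5 kcal/mol too low. On the character of the saddle point: the blind forecast that the transition state would be late holds: the transition state is late. On the new bond to H1: the blind forecast of 1.30 Å for C9-H1 at the transition state came out 0.03 Å too short, which counts as a hit. On the old bond to H1: the forecast of 1.45 Å for C1-H1 came out 0.21 Å too short.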